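`Br[C:7]#[N+:6][O-:4].O=C/[CH:3]=[CH:8]/c1ccco1>>O=C[C@@H:3]1[C:7](Br)=[N:6][O:4][C@H:8]1c1ccco1`

`CC[C:7]#[N+:6][O-:4].O=C/[CH:3]=[CH:8]/c1ccco1>>CC[C:7]1=[N:6][O:4][C@H:8](c2ccco2)[C@H:3]1C=O`

The pair shown is made of two reactions of a single class: from left to right as drawn, a 1,3-dipolar cycloaddition of a nitrile oxide to an alkene each time.

Same in both the bromo member and the ethyl member: the alkene, with an aldehyde group on C3, a furan ring on C8, and the double bond C3-C8 between them. Its partner on the left-hand side is a nitrile oxide, the chain C7, N6, O4, with C7 triple-bonded to N6, a formal plus on N6 and a formal minus on O4. The right-hand side is one molecule in each case: a five-membered ring of C3, C7, N6, O4 and C8, with no formal charges. Two bonds are new there, C7-C3 and O4-C8, and they close the ring. The double bond C3-C8 drops to a single bond; the triple bond C7-N6 becomes a double bond. No atom leaves. The one change between the members is the group on C7: a bromine atom in the bromo member, an ethyl group in the ethyl member, attached through its methylene carbon. That group sits directly on an atom whose bonds change. On the left, C7 is the end of the triple bond; on the right, it is the ring carbon holding the new bond to C3. The methyl end of the ethyl group stands one carbon further off.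

Which member has the lower, that is the more negative, reaction energy is said only for differences above 1.0 kcal/mol; at neither level is a structure relaxed again: reactants and products stand as optimised at B3LYP-D3(BJ)/def2-SVP; for both members the reaction energy is taken between the separate, relaxed molecules of the two sides, right-hand side less left-hand side; gas phase and electronic energy are common to the four reaction energies.

At M06-2X/def2-TZVP the bromo member shows a reaction energy of -42.9 kcal/mol, the ethyl member one of -34.3 kcal/mol: the bromo member is lower in reaction energy by 8.6 kcal/mol.

The bromo member has a reaction energy of -48.4 kcal/mol at ωB97M-V/def2-TZVP, the ethyl member one of -39.7 kcal/mol: the bromo member is lower in reaction energy by 8.7 kcal/mol.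

Run the ethyl member's reaction forwards and the bromo member's backwards, on paper: the energy of that exchange is the ethyl member's reaction energy less the bromo member's.

On going from M06-2X/def2-TZVP to ωB97M-V/def2-TZVP the reaction energy of the bromo member shifts by -5.5 kcal/mol, the one of the ethyl member by -5.4 kcal/mol; that takes the difference from +8.6 kcal/mol to +8.7 kcal/mol: a change of 0.1 kcal/mol.

Within the class (865 counted pairs from 961 reactions), the median sizes are 4.3 kcal/mol for the shift of a reaction energy and 0.3 kcal/mol for the change of a difference; in eight pairs out of ten the change stays at 0.7 kcal/mol or less; of 595 pairs with a lower member at M06-2X/def2-TZVP, that member is still the lower at ωB97M-V/def2-TZVP in 561, the other one in none, and the call is too close in 34; that count includes this pair.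

For a pair of the class that was not counted, take the difference at ωB97M-V/def2-TZVP to be its value at M06-2X/def2-TZVP: within 0.7 kcal/mol of that value eight times out of ten; the ranking is kept in 561 of 595 ranked pairs; one reaction energy alone shifts by 4.3 kcal/mol in the median, at least double the 0.3 kcal/mol of a difference; what is measured is the change of level, not the error of either level.

This pair: a change of 0.1 kcal/mol in the difference, within the 0.7 kcal/mol that covers eight pairs in ten; at M06-2X/def2-TZVP as at ωB97M-V/def2-TZVP, the lower reaction energy belongs to the bromo member.

How often such an estimate holds was counted on some computed cases of the class; for further cases it may hold less often.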